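Question: follow the fragmentation `C[C:4](=O)[N:5](C)N[C:3](=O)[OH:6]>>C[N:5]1N[C:3]1=O.C[C:4](=O)[OH:6]` along its computed path and say where the transition state lies, in what order the bonds change and how high the barrier is.

Answer. At the reactant end of the path there is one molecule, `C[C:4](=O)[N:5](C)N[C:3](=O)[OH:6]`. N5 carries a methyl group, the acetyl carbon C4 and the second nitrogen. That second nitrogen carries the carboxyl carbon C3, and C3 holds the hydroxyl oxygen O6. The products are `C[N:5]1N[C:3]1=O`, a ring of three atoms made of N5, the second nitrogen and C3, and acetic acid, `C[C:4](=O)[OH:6]`.

Comparing the drawn structures gives four changes. N5-C3 forms, and this closes the small ring. C4-O6 forms, and this hands the hydroxyl group to the acetyl carbon. C3-O6 breaks. N5-C4 breaks. The four reacting atoms N5, C3, O6 and C4 form a ring of four atoms at the transition state, each atom giving up one partner in that ring and taking another.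

Three things are open. How do the two new bonds stand relative to each other along the path? Where on the path is the top? How high is it?

Two conventions come in here. For the energies, barriers are counted from the minimum at the reactant end of the path; unless something else is named they are given in electronic energy, in the gas phase, at B3LYP-D3(BJ)/def2-SVP. For the bonding, the bond orders are of Wiberg's kind, in the IAO basis and the charges are IAO charges.

The place to look is the ring of four atoms, read around its edges: the two new contacts and the two old bonds. In the middle region, at 51% of the stretch of the path in which the bonds change the electronic energy at B3LYP-D3(BJ)/def2-SVP in the gas phase is 87.4 kcal/mol above the minimum at the reactant end of the path, with N5-C3 at 1.56 Å (bond order 0.63), C4-O6 at 1.77 Å (0.44), C3-O6 at 1.80 Å (0.46), N5-C4 at 1.61 Å (0.71).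

Where is the top of the path? The calculation finds that the transition state lies at 58% of the stretch of the path in which the bonds change. By the same measure, judged by how far the bond changes have come, the transition state is central.

Now to the height. The climb to the saddle point is a barrier in electronic energy above the minimum at the reactant end of the path at B3LYP-D3(BJ)/def2-SVP in the gas phase that comes to 88.9 kcal/mol. A single-point energy on the same geometries yields a barrier in electronic energy above the minimum at the reactant end of the path at ωB97M-V/def2-TZVP//B3LYP-D3(BJ)/def2-SVP in the gas phase that comes to 87.7 kcal/mol.

Beyond the saddle point the thing to watch is how the acetyl carbon C4 is held between N5 and O6, and what is left between C3 and its former hydroxyl oxygen. On the product side, at 75% of the stretch of the path in which the bonds change the electronic energy at B3LYP-D3(BJ)/def2-SVP in the gas phase is 82.5 kcal/mol above the minimum at the reactant end of the path, with N5-C3 at 1.45 Å (bond order 0.83), C4-O6 at 1.50 Å (0.80), C3-O6 at 2.12 Å (0.13), N5-C4 at 1.81 Å (0.43).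

What remains is the sequence of the two new bonds, the one that closes the small ring and the one that makes the acid. Is there a halt between them? In the computed profile the path has a single stage. As for the sequence of these two, along the path C4-O6 lags behind N5-C3.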